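`C1CC1/[CH:5]=[S+:3]/[O-:7].C[C:8]#[C:2]c1ccoc1>>C[C:8]1=[C:2](c2ccoc2)[O:7][S:3][C@@H:5]1C1CC1`

`C1CC1/[CH:5]=[S+:3]/[O-:7].C[C:8]#[C:2]Br>>C[C:8]1=[C:2](Br)[O:7][S:3][C@H:5]1C1CC1`

The two reactions shown share their class: either one, taken from left to right as drawn, is a 1,3-dipolar cycloaddition of a sulfine (a thiocarbonyl oxide) to an alkyne.

The left-hand side of each reaction holds the same sulfine, in which C5 carries a cyclopropyl group and a double bond to S3, and S3, with a positive formal charge, is bonded to O7, with a negative one. The second molecule on the left-hand side is in either case an alkyne with the triple bond C8-C2 and a methyl group on C8. The right-hand side of each reaction is a single neutral molecule with a ring of five atoms, running C5, C8, C2, O7, S3. In both members, C5-C8 and O7-C2 are new bonds. C5-S3 drops to a single bond, C8-C2 is a double bond on the right-hand side, and the formal charges on S3 and O7 are gone. No pair of atoms bonded on the left-hand side stands apart on the right-hand side. One group differs between the members, the group on C2: the 3-furyl member carries a 3-furyl group there, the bromo member a bromine atom. On each side that group sits directly on an atom whose bonds change: on the alkyne carbon C2 on the left-hand side, and on the ring carbon C2, bonded to O7, on the right-hand side.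

Lower means more negative or less positive, and a lower member is named only where the two differ by more than 1.0 kcal/mol; at neither level is a structure relaxed again: reactants and products stand as optimised at B3LYP-D3(BJ)/def2-SVP; right-hand side less left-hand side, taken between the separate, relaxed molecules of the two sides: that is either member's reaction energy; gas phase and electronic energy are common to the four reaction energies.

At B3LYP/def2-SVP the reaction energy of the 3-furyl member is -50.4 kcal/mol and that of the bromo member -56.9 kcal/mol, so that the bromo member lies 6.5 kcal/mol lower.

At B3LYP-D3(BJ)/def2-SVP, -60.5 kcal/mol is computed as the reaction energy of the 3-furyl member, -65.5 kcal/mol as that of the bromo member; the two differ by 5.0 kcal/mol, with the bromo member the lower.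

The difference, the bromo member's reaction energy less the 3-furyl member's, is itself a reaction energy: that of a formal exchange, the bromo member's reaction run forwards and the 3-furyl member's run backwards.

Putting B3LYP-D3(BJ)/def2-SVP in place of B3LYP/def2-SVP shifts the 3-furyl member's reaction energy by -10.1 kcal/mol and the bromo member's by -8.6 kcal/mol; with its sign, the difference is -6.5 kcal/mol before and -5.0 kcal/mol after the change, 1.5 kcal/mol apart.

Within the class (566 counted pairs from 461 reactions), 0.7 kcal/mol is the median size of a difference's change, 8.4 kcal/mol that of a reaction energy's shift; in eight pairs out of ten the change is 1.3 kcal/mol or less; of 429 pairs with a lower member at B3LYP/def2-SVP, that member is still the lower at B3LYP-D3(BJ)/def2-SVP in 390, the other one in 1, and the call is too close in 38; that count includes this pair.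

Given a further pair from this class, estimate the difference at B3LYP-D3(BJ)/def2-SVP by the one at B3LYP/def2-SVP; eight times out of ten the two lie within 1.3 kcal/mol; in 390 of the 429 ranked pairs the lower member stays the same; for a single reaction energy the median shift is 8.4 kcal/mol, two times the difference's 0.7 kcal/mol or more; the accuracy of either level is not what these counts test.

Held against that rule, this pair's difference changes by 1.5 kcal/mol, outside the rule's 1.3 kcal/mol; and the bromo member keeps the lower reaction energy from B3LYP/def2-SVP to B3LYP-D3(BJ)/def2-SVP.

How often such an estimate holds was counted on some computed cases of the class; for further cases it may hold less often.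

A basis as small as def2-SVP describes oxidised sulfur poorly. With the geometries unchanged, a better level, ωB97M-V/def2-TZVP, gives reaction energies of -49.9 kcal/mol for the 3-furyl member and -54.7 kcal/mol for the bromo member.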